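Let us start with what the forecaster could see and what it could not. It saw the two drawn structures, the list of bonds that change, and the question. It saw no energy, no length and no bond order from any calculation. You are in the same position for a moment, so look at the structures with me.

The reactant is `Cc1[nH]c(=O)oc1O`, and with its labels it reads `C[c:6]1[nH][c:5](=O)[o:1][c:3]1O`. It is a five-membered ring. Go round it: O1 is joined to C5 on one side and to C3 on the other, C3 is joined to C6, C6 carries a methyl group and is joined to the ring nitrogen, and that nitrogen is joined to C5. C5 bears an oxygen outside the ring, and C3 bears a hydroxyl group. The product is `C[C:6]1([C:3](=[O:1])O)N[C:5]1=O`. What has to happen to get there? C5-O1 breaks, and C5-C6 forms. C5 moves from the oxygen to the carbon, so the ring now consists of C5, C6 and the nitrogen, and C3 hangs outside it as a carboxylic acid carbon. In the drawing, C3-O1 rises to a double bond and C3-C6 drops to a single bond.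

How did the forecaster go from there to its guesses? The forecaster reasoned that the hydroxyl group on C3 would push electron density toward C6, and that C6 would then attack the carbonyl carbon C5. It pictured O1 leaving as the coming carbonyl oxygen of the acid. The forecaster thought that the reactant would give up its cyclic conjugation, and that a firm bond from oxygen to a carbonyl carbon would have to be given up as well. It expected a small lactam ring of high energy as product, so the step should cost energy overall. With no catalyst to help, the forecaster expected a high barrier. It pictured C5 bridging between C6 and O1 at the saddle point, with both partial bonds expected to be long. The forecaster judged that the new bond should already be well on its way, and that the old one should be stretched past its normal length. From the costly product the forecaster inferred that the transition state would lie late.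

Now to the calculation, beginning with geometry. At the saddle point the reacting atoms O1, C3, C6 and C5 make a ring of four atoms, and the structure vibrates with a single imaginary frequency of 300i cm-1. Where does the new bond stand? The optimised saddle point has a C5-C6 distance of 2.17 Å at the transition state, to be set beside a C5-C6 distance of 1.50 Å at the product end of the path. On this contact, the blind forecast of 2.00 Å for C5-C6 at the transition state came out 0.17 Å too short. And the old bond? It starts from a C5-O1 distance of 1.40 Å at the reactant end of the path, and the calculation finds a C5-O1 distance of 2.21 Å at the transition state. The forecast of 1.90 Å for C5-O1 came out 0.31 Å too short.

How high is the saddle point? You need a convention before any energy: energies are given in electronic energy at ωB97M-V/def2-TZVP//B3LYP-D3(BJ)/def2-SVP in the gas phase, unless something else is named, and a barrier is counted from the minimum at the reactant end of the path. The step as a whole comes with a 20.1 kcal/mol reaction energy in electronic energy between the minima at the two ends of the path at ωB97M-V/def2-TZVP//B3LYP-D3(BJ)/def2-SVP in the gas phase. The climb itself is a barrier in electronic energy above the minimum at the reactant end of the path at ωB97M-V/def2-TZVP//B3LYP-D3(BJ)/def2-SVP in the gas phase that comes to 49.2 kcal/mol. As for that height, the blind forecast of 48.0 kcal/mol for the barrier in electronic energy above the minimum at the reactant end of the path at ωB97M-V/def2-TZVP//B3LYP-D3(BJ)/def2-SVP in the gas phase came out 1.2 kcal/mol too low, which counts as a hit.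

How far have the bonds come at that point? One more convention: the bond orders are of Wiberg's kind, in the IAO basis and the charges are IAO charges, at B3LYP-D3(BJ)/def2-SVP. Computed for the two partial bonds are a bond order of 0.14 for C5-C6 at the transition state and a bond order of 0.17 for C5-O1. Counted as progress, C5-C6 stands at 14% of its change in bond order, while C5-O1 stands at 84% of its change in bond order. The motion across the saddle point can be divided the same way: of the stretching of the two forming and breaking bonds in the imaginary mode, C5-O1 makes up 90%. Look also at the leaving oxygen, which goes from O1 with a charge of -0.33 e at the reactant end of the path to O1 with a charge of -0.56 e at the transition state. For the pair of bonds, the two forming and breaking bonds have made 49% of their change in bond order on average. That brings you to the place of the saddle point on the path, where the blind forecast that the transition state would be late does not hold: the saddle point is central.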